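The bonds to make and break are named by the labels of the reaction as drawn, `COC(=O)[c:6]1nc[cH:5][n:2][n:3]1.C[C:4]#[CH:9]>>COC(=O)[c:6]1nc[cH:5][c:4](C)[cH:9]1.[N:2]#[N:3]`: C6-C9 and C5-C4 form, C6-N3 and N2-C5 break. As drawn, from left to right, this step is a Diels-Alder reaction of a triazine or pyridazine with an alkyne in which dinitrogen leaves in the same kinetic step. From the saddle point the path followed at this level leads down to the aromatic ring and dinitrogen and passes the bicyclic adduct's geometry without stopping at a minimum. The left side holds two molecules. One is a triazine, a six-membered ring with three nitrogen atoms and a methyl ester group on a ring carbon. The other is propyne, a three-carbon alkyne. In the triazine, C6 carries the ester group and is bonded to N3 and to the unlabelled ring nitrogen; N3 is bonded to N2, and N2 to C5, which carries a hydrogen. In propyne, C4 carries the methyl group and C9 a hydrogen, and a triple bond joins the two. The right side also holds two molecules. One is a pyridine, with the ester group on C6 and the methyl group on C4; C9 stands between C6 and C4, and C4 is bonded to C5. The other is dinitrogen, in which a triple bond joins N2 and N3. A reaction energy is the difference between the separate, relaxed molecules of the two sides; all energies are electronic energies in the gas phase; one set of geometries, optimised at B3LYP-D3(BJ)/def2-SVP, serves both levels. This step's reaction energy is -103.7 kcal/mol at B3LYP-D3(BJ)/def2-SVP and -105.7 kcal/mol at ωB97M-V/def2-TZVP; the shift is -2.0 kcal/mol. For this class (156 counted steps), shifts run from -3.2 kcal/mol to -1.1 kcal/mol in eight cases of ten, with a median of -2.1 kcal/mol; among those counted, this step lies inside that span. For a further step of this class, its reaction energy at B3LYP-D3(BJ)/def2-SVP less 2.1 kcal/mol stands for the one at ωB97M-V/def2-TZVP; the margin is 1.1 kcal/mol (how far the span above reaches from its median); what the margin covers is the shift's spread among the counted steps, not the error of either level. Applied to this step, the rule turns -103.7 kcal/mol into -105.8 kcal/mol (less 2.1 kcal/mol); the calculation at ωB97M-V/def2-TZVP has -105.7 kcal/mol, 0.1 kcal/mol away, inside the margin.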